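The forecaster's first thought on seeing `O=C(c1ccc(cc1)OC)/[CH:7]=[CH:3]/c1cc2[C@H]3OC[C@@H](COc2c2ccccc12)O3.[cH:5]1[cH:1][cH:2]o[cH:9]1>>c1c([C@@H:3]2[C@H:9]3[CH:5]=[CH:1][C@@H:2]([C@H:7]2C(c2ccc(cc2)OC)=O)O3)c2ccccc2c2c1[C@@H]1O[C@H](CO2)CO1` was that the furan should make a poor four-carbon partner because reaction would destroy the stabilization of its ring. The forecaster was given the structures, the changing bonds, the method and the questions, but no number. The forecaster judged the double bond between C7 and C3 a moderate partner too. It reasoned that conjugation with the ketone at C7 and with the fused naphthalene at C3 would be lost or twisted on reaction. It thought the methoxy group on the aroyl ring would reduce the electron demand of the carbonyl by donating into it. The forecaster concluded that each of these costs should add to the barrier.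

The forecaster expected the two new bonds to form unevenly. It reasoned that the ketone would polarize the double bond and make C3 the electrophilic site. It argued that the nucleophilic alpha carbon C9 of the furan would attack C3 first, with charge collecting on C7 and the carbonyl oxygen. It expected the aryl group on C3 to slow this contact a little. The forecaster expected that C3-C9 would be the shorter contact at the transition state and that C7-C2 would be the longer one.

The drawing shows a Diels-Alder reaction.

In the drawn product C3 is bonded to C9 and C7 to C2, and the ring oxygen of the furan bridges C9 and C2. Between the two drawings C7-C3 falls to a single bond and C5-C1 rises to a double bond.

Behind coordinates and energies stands OrbMol v2, a neural network potential. The potential imitates ωB97M-V/def2-TZVPD. Energies and geometries both carry a correction from a small network taught on like steps at the potential's target DFT level. Counting starts at the two partners' complex, with gas-phase electronic energy.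

The furan and the substrate face a barrier that comes to 24.8 kcal/mol. The blind forecast of 26.0 kcal/mol for the barrier was 1.2 kcal/mol too high. The step as a whole comes with a reaction energy of -5.1 kcal/mol between the minima at either end. One conformer and arrangement of the partners was followed, and a lower one may exist.

Now the bond between C3 and C9. The product has C3-C9 at 1.56 Å at the path's product end, and the saddle point has C3-C9 measuring 2.03 Å at the saddle. The guess of 2.05 Å for C3-C9 proved 0.02 Å too long.

GFN2-xTB provided charges and Wiberg bond orders. In the furan ring the saddle point shows a C9-C5 bond order of 1.28 at the transition state, a C5-C1 bond order of 1.57 and a C1-C2 bond order of 1.30. The alkene unit of the substrate shows a C7-C3 bond order of 1.36. The bond between C3 and C9 carries a C3-C9 bond order of 0.42, and the one between C7 and C2 carries a C7-C2 bond order of 0.34.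

That leaves the distance between C7 and C2. The product has a C7-C2 separation of 1.57 Å at the product end, and the saddle point has a C7-C2 length of 2.16 Å in the transition state. The guess of 2.50 Å for C7-C2 turned out 0.34 Å too long. The carbonyl group on the alkene lies under the diene (endo), and the other approach is not told here.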